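What happens along the path when nitrous oxide meets the alkyne on this pyridine ring, and how high is the climb?

Good question, and we can take it slowly, starting at the reactant end of the path, where every bond is still as drawn. Here is the reaction, with the reacting atoms numbered: `[N-:5]=[N+:8]=[O:7].c1cncc([C:1]#[CH:6])c1>>c1cncc(-[c:1]2[n:5][n:8][o:7][cH:6]2)c1`. As drawn, from left to right, this step is a 1,3-dipolar cycloaddition of nitrous oxide to an alkyne.

Take your time with the labels; everything below is told by them. Read the left side atom by atom. The nitrous oxide is a chain of three atoms: N5 is bonded to N8, and N8 to O7. N5 carries the negative formal charge and N8 the positive one, and both links are drawn as double bonds. The alkyne has C1 and C6 joined by a triple bond; C1 carries the pyridine ring, and C6 carries the hydrogen.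

Now read the right side. C1, N5, N8, O7 and C6 stand in a new ring of five atoms, and that ring is attached to the pyridine ring through C1. Two bonds form: O7-C6 closes one end of the chain onto the alkyne, and N5-C1 closes the other. C6-C1 now lies inside the new ring.

That is what the drawing tells us. How the energy runs between the two sides is open, and that we must ask of the calculation. To read its numbers, we need one convention: here the level is B3LYP-D3(BJ)/def2-SVP in the gas phase, energies are told in electronic energy and a barrier is measured from the complex of the two partners, save where something else is named. And for the bonds, by bond order is meant the Wiberg bond order in the IAO basis.

Now keep your eye on two pairs of atoms, O7 with C6 and N5 with C1, the atoms of the new bonds. 5% of the way along the stretch of the path in which the bonds change, the electronic energy at B3LYP-D3(BJ)/def2-SVP in the gas phase lies 19.7 kcal/mol above the complex of the two partners; O7-C6 measures 2.37 Å (bond order 0.08), N5-C1 measures 2.39 Å (0.08).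

Where does the transition state lie? 33% of the stretch of the path in which the bonds change lies before the transition state.

How high is the barrier there? The calculation arrives at a barrier that comes to 28.1 kcal/mol above the complex of the two partners, in electronic energy at B3LYP-D3(BJ)/def2-SVP in the gas phase. Beside it stands a barrier that comes to 32.0 kcal/mol above the complex of the two partners, in electronic energy at ωB97M-V/def2-TZVP//B3LYP-D3(BJ)/def2-SVP in the gas phase.

How far have the bond changes come at that point? Judged by how far the bond changes have come at the transition state, 27% on average (under 40% early, over 60% late), the transition state is early; the per cent of the stretch says where it lies on the way, which is another measure.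

Along the path the bonds change in one stage.

Then go back to the same two pairs, O7 with C6 and N5 with C1. 97% of the way along the stretch of the path in which the bonds change, the electronic energy at B3LYP-D3(BJ)/def2-SVP in the gas phase lies 31.1 kcal/mol below the complex of the two partners; O7-C6 measures 1.42 Å (bond order 1.09), N5-C1 measures 1.46 Å (1.14). The point at 97% of that stretch is not the path's end: its energy stands 9.3 kcal/mol above the minimum at the product end of the path. The calculation finds a -40.4 kcal/mol reaction energy between the minima at the two ends of the path, in electronic energy at B3LYP-D3(BJ)/def2-SVP in the gas phase.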